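The bonds to be made and broken are read from the reaction as drawn: `C/[N:5]=[N+:3](\C)[N-:6]C(=O)C(F)(F)F.C=CC[CH:2]=[CH2:8]>>C=CC[C@H:2]1[N:6](C(=O)C(F)(F)F)[N:3](C)[N:5](C)[CH2:8]1`. The step drawn here, read from left to right, is a 1,3-dipolar cycloaddition of an azimine to an alkene. Two bonds form, N5-C8 and N6-C2, and none breaks. The azimine is an open chain of three nitrogen atoms, N5, N3 and N6. N5 carries a methyl group and is joined to N3 by a double bond. N3 carries a second methyl group and a formal positive charge. N6 carries a formal negative charge and the trifluoroacetyl group, attached through its carbonyl carbon. The alkene is a chain of five carbon atoms with a double bond at each end, and the two ends are linked through a methylene group. Of its two double bonds, the one that reacts is C8-C2. C8 is a methylene end, and C2 carries one hydrogen and the allyl group. N5-N3 drops to a single bond, and C8-C2 drops to a single bond. The product is a saturated ring of five atoms, made up of the three nitrogen atoms in a row and the two carbon atoms. It is drawn with no formal charge on any atom, and each of its three ring nitrogen atoms has three neighbours, all joined by single bonds. C2 is drawn as a stereocentre with one configuration, bearing N6, C8, the allyl group and hydrogen. Every barrier is taken from the separated molecules; one level serves throughout, B3LYP-D3(BJ)/def2-SVP, and the energies are electronic; a solvent model enters by single points alone, on the geometries optimised in the gas phase. This step's barrier stands at 4.7 kcal/mol in the gas phase and at 9.2 kcal/mol in a conductor-like polarizable continuum model of acetonitrile; the shift with the change of medium is +4.5 kcal/mol. Across the 203 steps counted in this class, the shift of the barrier has +4.1 kcal/mol as its median and +1.7 kcal/mol to +6.3 kcal/mol as the span of eight in ten; this step, itself counted, lies within that span. With a further step of the class in view, the barrier in the conductor-like model of acetonitrile is estimated as the one in the gas phase plus 4.1 kcal/mol; the margin on that is 2.4 kcal/mol, the farthest that the span runs from its median; what the margin covers is the shift's spread among the counted steps, not a model's error; at 2.4 kcal/mol the margin is over half of the median's 4.1 kcal/mol: the rule says which way the barrier shifts rather than how far. For the step at hand, 4.7 kcal/mol plus 4.1 kcal/mol gives 8.8 kcal/mol, beside 9.2 kcal/mol computed in the conductor-like model of acetonitrile, and that leaves 0.4 kcal/mol, inside the margin; without the 4.1 kcal/mol of the rule the gap is 4.5 kcal/mol. B3LYP-D3(BJ)/def2-SVP puts this step's gas-phase barrier too low: on the same geometries ωB97M-V/def2-TZVP gives 11.9 kcal/mol.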